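The methyl-bearing six-membered ring, the isoxazole fused to it and the cyanobenzyl group on that isoxazole stay as they are on both sides of the step, and the ruthenium keeps its ring ligand and its chelate: `C[C@H]1Cc2noc(Cc3ccc(C#N)cc3)c2[C:5](=[O:3])C1.[RuH:1]<-1<-2<-3<-4<-5<-6(<-[cH]7[cH]1[cH]5[cH]4[cH]3[cH]27)[N](CC[NH2:4]6)S(C)(=O)=O>>C[C@H]1Cc2noc(Cc3ccc(C#N)cc3)c2[C@@H:5]([OH:3])C1.[Ru:1]<-1<-2<-3<-4<-56(<-[cH]7[cH]1[cH]5[cH]4[cH]3[cH]27)[N](S(=O)(C)=O)CC[NH:4]6`. What happens here is the reduction of a carbonyl group by a ruthenium hydride and the amine bound beside it. The ketone carbon C5 carries O3 and sits in the six-membered ring beside the isoxazole, while Ru1 carries H1 and N4, and N4 carries H4 along with a second hydrogen. In the starting complex Ru1 carries benzene and a mesylated ethylenediamine. The source of the energies and structures is the neural network potential OrbMol v2. By the drawing, C5-H1 and O3-H4 form, and Ru1-H1 and N4-H4 break. The drawing of the finish gives C5 as an alcohol carbon of defined configuration, with O3 as its hydroxyl oxygen, and Ru1 has given up its hydride. At the start and at the end the two drawn molecules make up a single complex.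

The forecaster was given the drawing, the kind of step, the method and a note on the starting form, but no number. The forecaster expected a concerted, asynchronous transfer in which H1 went from the metal to C5 while H4 lagged, staying mostly on N4 and guiding O3 through a hydrogen bond that tightened as charge built there. It reasoned that benzene and the mesyl group both drew density from the metal, which made H1 less hydridic but H4 more acidic. It judged that this acidity strengthened the first hydrogen-bonded contact and deepened the starting minimum, raising the barrier a little. It rated C5 a moderate electrophile, conjugated with the electron-rich isoxazole and somewhat crowded by the neighbouring benzyl group, and it expected a modest barrier. It also expected a mildly uphill step, reasoning that a strong carbon-hydrogen bond and an alcohol formed while conjugation was lost and the metal turned electron-deficient, with the sulfonamide nitrogen and the new alcohol recovering only part of the cost. From that balance the forecaster reasoned that the saddle point came moderately late for the hydride.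

The energies come first here, and the geometry of the top after them. OrbMol v2 aims to copy ωB97M-V/def2-TZVPD; a small network taught at this level on like steps corrected its electronic energies. In the arrangement computed, the aromatic ring on C5 points away from the ring ligand of Ru1. Barriers are counted from the starting form, as gas-phase electronic energy. The step passes through a saddle point 20.4 kcal/mol above the start. A single arrangement and conformer of the partners was followed, and a lower one may exist. The guess for the barrier, 11.0 kcal/mol, lay 9.4 kcal/mol too low. The end lies 7.7 kcal/mol above the start, which leaves 12.7 kcal/mol for the reverse step. On the end minus the start the forecaster said 5.0 kcal/mol, which is 2.7 kcal/mol too low. Zero-point energy is left out of the electronic energies, while a hydrogen moves in this step.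

The hydride comes next. At the top C5-H1 stands at 1.22 Å, and Ru1-H1 is 1.89 Å at the top. The guess for C5-H1 at the saddle point, 1.50 Å, ended up 0.28 Å too long, and the guess for Ru1-H1 at the transition state, 1.74 Å, lay 0.15 Å too short. The proton H4 follows. At the top O3-H4 reads 1.33 Å, and at the top N4-H4 measures 1.18 Å. At the transition state the hydride lies nearer to carbon than to the metal but still bridges both, and the proton is on the move. The angle N4-H4-O3 measures 165° at the top, and the angle Ru1-H1-C5 is 144° at the top. At the top O3-C5 measures 1.33 Å, and Ru1-N4 is 2.09 Å at the top. No bond lengths are given for the start and the end, as too few were checked. A stop on the way, at an ion pair in which only the hydride has moved, is not ruled out by this method, and it would mean a second saddle point.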